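`CCC[C:9]#[N+:4][S-:3].C[C:8](C)=[N:2]C(F)(F)F`

Two bonds have to be made, C9-N2 and S3-C8, in the step `CCC[C:9]#[N+:4][S-:3].C[C:8](C)=[N:2]C(F)(F)F>>CCC[C:9]1=[N:4][S:3][C:8](C)(C)[N:2]1C(F)(F)F`. As drawn, from left to right, this step is a 1,3-dipolar cycloaddition of a nitrile sulfide to an imine. No bond is drawn as broken outright: N2-C8 drops to a single bond, and C9-N4, drawn triple on the left, is drawn double on the right. The formal charges on N4 and S3 are gone from the product, which carries the propyl group on C9, the two methyl groups on C8 and the trifluoromethyl group on N2. The product holds a five-membered ring. Between these two ends stands one saddle point. How high is it? Which kind of energy is quoted, and from which starting point is the count made? Which way does each change of kind move the number?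

What follows is electronic energy at ωB97M-V/def2-TZVP on geometries from B3LYP-D3(BJ)/def2-SVP in the gas phase, with each barrier counted from the separated molecules, wherever nothing else is named. On that footing the calculation gives a barrier of 5.2 kcal/mol above the separated molecules, in electronic energy at ωB97M-V/def2-TZVP//B3LYP-D3(BJ)/def2-SVP in the gas phase. With the vibrations of the zero point, the step has a barrier of 6.6 kcal/mol above the separated molecules, in electronic energy with zero-point energy at ωB97M-V/def2-TZVP//B3LYP-D3(BJ)/def2-SVP in the gas phase. The enthalpy entry is a barrier of 5.9 kcal/mol above the separated molecules, in enthalpy at ωB97M-V/def2-TZVP//B3LYP-D3(BJ)/def2-SVP in the gas phase. The free energy of activation is the difference in free energy between the saddle point and its starting point, the quantity that enters the rate constant of transition-state theory. For this quantity the saddle point carries a barrier of 21.1 kcal/mol above the separated molecules, in free energy (harmonic, 1 atm) at ωB97M-V/def2-TZVP//B3LYP-D3(BJ)/def2-SVP in the gas phase. A different treatment of the low modes yields a barrier of 21.5 kcal/mol above the separated molecules, in free energy (low modes after Grimme, 1 atm) at ωB97M-V/def2-TZVP//B3LYP-D3(BJ)/def2-SVP in the gas phase. Moving the standard state gives a barrier of 19.2 kcal/mol above the separated molecules, in free energy (harmonic, 1 M) at ωB97M-V/def2-TZVP//B3LYP-D3(BJ)/def2-SVP in the gas phase. With those low modes kept, the same standard state gives a barrier of 19.6 kcal/mol above the separated molecules, in free energy (low modes after Grimme, 1 M) at ωB97M-V/def2-TZVP//B3LYP-D3(BJ)/def2-SVP in the gas phase.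

A second zero exists at the reactant end of the path: the complex that the two molecules form, a minimum of its own. From that minimum the calculation finds a barrier of 15.6 kcal/mol above the complex of the two partners, in electronic energy at ωB97M-V/def2-TZVP//B3LYP-D3(BJ)/def2-SVP in the gas phase. The free-energy counterpart is a barrier of 19.3 kcal/mol above the complex of the two partners, in free energy (harmonic, 1 M) at ωB97M-V/def2-TZVP//B3LYP-D3(BJ)/def2-SVP in the gas phase. How far apart do the two zeros lie? Counted from the complex of the two partners the barrier in electronic energy at B3LYP-D3(BJ)/def2-SVP in the gas phase is 13.3 kcal/mol higher than counted from the separated molecules. The depth of the complex is no sharp number here: in a double-zeta basis close partners borrow each other's basis functions, and that lowers both the complex and the transition state by a few kcal/mol against the separated molecules.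

Where does the step lead? The path shows a reaction energy of -23.8 kcal/mol between the minima at the two ends of the path, in electronic energy at B3LYP-D3(BJ)/def2-SVP in the gas phase. The path also shows a reaction energy of -29.9 kcal/mol between the minima at the two ends of the path, in electronic energy at ωB97M-V/def2-TZVP//B3LYP-D3(BJ)/def2-SVP in the gas phase.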